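Look at the bonds in `CC[C:5]#[N+:1][CH2-:9].CC(=O)OC[C:4]#[C:8]C>>CC[C:5]1=[N:1][CH2:9][C:8](C)=[C:4]1COC(C)=O`: C5-C4 and C9-C8 have to be made, two new bonds, and none of the drawn bonds has to break. C4-C8 is a triple bond on the left and a double bond on the right, and so is C5-N1. What do the two ends look like? C5 carries the ethyl group, C9 is the methylene end with the formal minus charge, and N1 stands between them with the formal plus charge. On the other partner, C4 carries the side chain with the ester group and C8 carries a methyl group. So C5 meets C4, and C9 meets C8. The formal charges are gone on the right, and the product carries a five-membered ring. The step drawn here, read from left to right, is a 1,3-dipolar cycloaddition of a nitrile ylide to an alkyne.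

What, then, is the barrier of this step? Is it one number or several? And which kind of energy do you name when you quote it?

Let us fix our ground: the level is ωB97M-V/def2-TZVP//B3LYP-D3(BJ)/def2-SVP in the gas phase, the energies are given in electronic energy and a barrier is counted from the separated molecules, unless something else is named. On that basis the saddle point has a barrier that comes to 7.7 kcal/mol in electronic energy above the separated molecules at ωB97M-V/def2-TZVP//B3LYP-D3(BJ)/def2-SVP in the gas phase. Now take the kinds of energy one at a time. What about zero-point energy? The calculation gives a barrier that comes to 8.6 kcal/mol in electronic energy with zero-point energy above the separated molecules at ωB97M-V/def2-TZVP//B3LYP-D3(BJ)/def2-SVP in the gas phase. And enthalpy? Here you get a barrier that comes to 8.3 kcal/mol in enthalpy above the separated molecules at ωB97M-V/def2-TZVP//B3LYP-D3(BJ)/def2-SVP in the gas phase. Now free energy, with every vibration treated as harmonic. For that, you have a barrier that comes to 21.7 kcal/mol in free energy (harmonic, 1 atm) above the separated molecules at ωB97M-V/def2-TZVP//B3LYP-D3(BJ)/def2-SVP in the gas phase.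

The treatment of low modes after Grimme gives each vibration an entropy between that of a harmonic oscillator and that of a free rotor, closer to the rotor the softer the vibration is, while zero-point energy and enthalpy stay harmonic. Apply it, and the saddle point has a barrier that comes to 22.2 kcal/mol in free energy (low modes after Grimme, 1 atm) above the separated molecules at ωB97M-V/def2-TZVP//B3LYP-D3(BJ)/def2-SVP in the gas phase.

One choice remains, the standard state. Switch it, keep the low-mode treatment, and you arrive at a barrier that comes to 20.3 kcal/mol in free energy (low modes after Grimme, 1 M) above the separated molecules at ωB97M-V/def2-TZVP//B3LYP-D3(BJ)/def2-SVP in the gas phase. The harmonic treatment in that same standard state carries a barrier that comes to 19.8 kcal/mol in free energy (harmonic, 1 M) above the separated molecules at ωB97M-V/def2-TZVP//B3LYP-D3(BJ)/def2-SVP in the gas phase.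

Where does the step lead, once the ring has closed? The step has a reaction energy of -91.5 kcal/mol in electronic energy between the minima at the two ends of the path at ωB97M-V/def2-TZVP//B3LYP-D3(BJ)/def2-SVP in the gas phase. The path also has a reaction energy of -85.7 kcal/mol in electronic energy between the minima at the two ends of the path at B3LYP-D3(BJ)/def2-SVP in the gas phase.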